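`Clc1cccc([CH2:8][CH2:3][O:6][CH:4]=[O:9])c1`

The benzylic carbon C8 carries the chlorinated benzene ring and the hydrogen H8. Beside it, the methylene carbon C3 carries the ester oxygen O6. O6 is joined to the formyl carbon C4, which also holds a double bond to O9. The chlorine stands on the ring, meta to the side chain.

The reaction as drawn is `Clc1cccc([CH2:8][CH2:3][O:6][CH:4]=[O:9])c1>>[OH:9][CH:4]=[O:6].Clc1cccc([CH:8]=[CH2:3])c1`.

As drawn, from left to right, this step is an ester pyrolysis (syn elimination of an acid from a carboxylic or carbonic ester).

Reading the two sides, H8-O9 forms, while H8-C8 and C3-O6 break. C8-C3 rises to a double bond, O6-C4 gains double-bond character and C4-O9 drops to a single bond. The reacting atoms C8, H8, O9, C4, O6 and C3 form a ring of six atoms at the transition state.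

What would one expect from the structures alone? The forecaster reasoned that the carbon-oxygen bond would have to stretch considerably before the hydrogen moved, with partial charge separation in the ring. The forecaster thought the aryl group on C8 should help through conjugation with the forming double bond. The chlorine was thought to counteract that slightly. The formate carbonyl oxygen was expected to be less nucleophilic, and that should keep the barrier toward the high side.

For the whole step, the forecaster reasoned that one carbon-oxygen bond and one carbon-hydrogen bond would give way to an oxygen-hydrogen bond and a carbon-carbon pi bond. It expected the step to be uphill in electronic energy since the pi bond should be weaker than the single bond lost. It thought conjugation with the ring would help.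

Turning to the calculation, what follows is electronic energy at ωB97M-V/def2-TZVP on geometries from B3LYP-D3(BJ)/def2-SVP in the gas phase wherever nothing else is named, with each barrier counted from the reactant at its lowest located minimum.

The climb to the saddle point comes out as a barrier of 50.1 kcal/mol in electronic energy above the reactant at its lowest located minimum at ωB97M-V/def2-TZVP//B3LYP-D3(BJ)/def2-SVP in the gas phase. On the height of that climb, the blind forecast of 43.0 kcal/mol for the barrier in electronic energy above the reactant at its lowest located minimum at ωB97M-V/def2-TZVP//B3LYP-D3(BJ)/def2-SVP in the gas phase lies 7.1 kcal/mol under the calculated value.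

The minimum at the reactant end of the path is a starting point of its own, and the count from there comes to a barrier of 48.9 kcal/mol in electronic energy above the minimum at the reactant end of the path at ωB97M-V/def2-TZVP//B3LYP-D3(BJ)/def2-SVP in the gas phase.

Other levels come next, on the same structures. With the saddle point and the minima on both sides kept as optimised at B3LYP-D3(BJ)/def2-SVP, the barrier in electronic energy above the reactant at its lowest located minimum in the gas phase comes to 45.7 kcal/mol at B3LYP-D3(BJ)/def2-SVP, 45.6 kcal/mol at B3LYP-D3(BJ)/def2-TZVP, 54.7 kcal/mol at M06-2X/6-31G(d), 51.6 kcal/mol at M06-2X/def2-TZVP and 50.1 kcal/mol at ωB97M-V/def2-TZVP.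

Taking each against the level of the geometries, going from B3LYP-D3(BJ)/def2-SVP to B3LYP-D3(BJ)/def2-TZVP//B3LYP-D3(BJ)/def2-SVP, in electronic energy in the gas phase, moves the barrier, counted from the reactant at its lowest located minimum, by 0.1 kcal/mol, which counts as about the same. A change of functional comes next: going from B3LYP-D3(BJ)/def2-SVP to M06-2X/6-31G(d)//B3LYP-D3(BJ)/def2-SVP, in electronic energy in the gas phase, raises the barrier, counted from the reactant at its lowest located minimum, by 9.0 kcal/mol. With the other basis set of that functional, going from B3LYP-D3(BJ)/def2-SVP to M06-2X/def2-TZVP//B3LYP-D3(BJ)/def2-SVP, in electronic energy in the gas phase, raises the barrier, counted from the reactant at its lowest located minimum, by 5.9 kcal/mol.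

Four continuum treatments of solvent come last. First, going from the gas phase to a conductor-like polarizable continuum model of acetonitrile at B3LYP-D3(BJ)/def2-SVP, in electronic energy, moves the barrier, counted from the reactant at its lowest located minimum, by 0.4 kcal/mol, which counts as about the same. Second, going from the gas phase to the SMD (solvation model based on density) continuum model of acetonitrile at B3LYP-D3(BJ)/def2-SVP, in electronic energy, moves the barrier, counted from the reactant at its lowest located minimum, by 0.4 kcal/mol, which counts as about the same. Third, going from the gas phase to a conductor-like polarizable continuum model of toluene at B3LYP-D3(BJ)/def2-SVP, in electronic energy, moves the barrier, counted from the reactant at its lowest located minimum, by 0.2 kcal/mol, which counts as about the same. Fourth, going from the gas phase to the SMD (solvation model based on density) continuum model of toluene at B3LYP-D3(BJ)/def2-SVP, in electronic energy, moves the barrier, counted from the reactant at its lowest located minimum, by 0.3 kcal/mol, which counts as about the same.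

That leaves the question of where the step leads. This path closes with a reaction energy of 9.1 kcal/mol in electronic energy between the minima at the two ends of the path at ωB97M-V/def2-TZVP//B3LYP-D3(BJ)/def2-SVP in the gas phase. A second figure is a reaction energy of 8.3 kcal/mol in electronic energy between the minima at the two ends of the path at B3LYP-D3(BJ)/def2-SVP in the gas phase. The step also has a reaction energy of 16.2 kcal/mol in electronic energy between the separate, relaxed molecules of the two sides at ωB97M-V/def2-TZVP//B3LYP-D3(BJ)/def2-SVP in the gas phase. The blind forecast of 10.0 kcal/mol for the reaction energy in electronic energy between the separate, relaxed molecules of the two sides at ωB97M-V/def2-TZVP//B3LYP-D3(BJ)/def2-SVP in the gas phase lies 6.2 kcal/mol under the calculated value.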